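Notes to myself on one step: `C[C:5](=[CH2:2])[O:9][CH2:4]/[CH:3]=[CH:7]/c1ccc(Cl)cc1>>C[C:5]([CH2:2][C@H:7](c1ccc(Cl)cc1)[CH:3]=[CH2:4])=[O:9]`.

The forecaster thought that a carbonyl in place of an enol ether should make this strongly exothermic, so the transition state should sit roughly midway along the path.

The step drawn here, read from left to right, is a Claisen-type [3,3]-sigmatropic rearrangement of an allyl vinyl or allyl aryl ether, sulfide or amine.

Reading the drawing: C5 carries the methyl group and is double-bonded to C2, and O9 links C5 to C4. C4 is a methylene joined to C3, and C3 is double-bonded to C7, which bears the para-chlorophenyl group. C2-C7 forms and O9-C4 breaks. On the product side C5-O9 rises to a double bond and C4-C3 rises to a double bond, while C2-C5 drops to a single bond and C3-C7 drops to a single bond.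

Back to the forecaster, going through the groups one at a time. The forecaster reasoned that the methyl on C5 would help C2 act as a nucleophile toward C7, and that this should trim the barrier. The forecaster reasoned that the para-chlorophenyl group on C7 should ease the loosening of O9-C4 and lower the barrier again. It thought that C7 would be a hard carbon to attack as well, so the forming C2-C7 bond should stay long. The forecaster argued that O9-C4 should be stretched noticeably while C2-C7 would only be loosely begun.

The transition state in question is a boat: the six atoms of the ring in which the bonds form and break lie roughly as in the boat form of cyclohexane. For the boat the forecaster expected poorer overlap at the forming bond than in a chair, and a barrier above what a chair would need. The forecaster reasoned that adding that penalty to an estimate for a chair should give the barrier. The forecaster concluded that the balance of partial bonding at the two bonds would make the transition state central.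

Now the calculation. The setting, unless another is named: electronic energy, ωB97M-V/def2-TZVP//B3LYP-D3(BJ)/def2-SVP, the gas phase, with a barrier measured from the reactant at its lowest located minimum. The saddle point carries a single imaginary frequency of 376i cm-1.

How high is the barrier? On the geometries optimised at B3LYP-D3(BJ)/def2-SVP, the saddle point's and those of the minima on both sides, the barrier in electronic energy above the reactant at its lowest located minimum in the gas phase comes to 29.4 kcal/mol at B3LYP-D3(BJ)/def2-SVP, 37.5 kcal/mol at M06-2X/6-31G(d), 37.4 kcal/mol at M06-2X/def2-TZVP, 35.2 kcal/mol at ωB97X-D/def2-TZVP and 35.6 kcal/mol at ωB97M-V/def2-TZVP. The blind forecast of 31.0 kcal/mol for the barrier in electronic energy above the reactant at its lowest located minimum at ωB97M-V/def2-TZVP//B3LYP-D3(BJ)/def2-SVP in the gas phase was 4.6 kcal/mol too low. The whole step comes with a -17.3 kcal/mol reaction energy in electronic energy between the reactant and the product, each at its lowest located minimum at ωB97M-V/def2-TZVP//B3LYP-D3(BJ)/def2-SVP in the gas phase.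

Next, the geometry. For the breaking bond the calculation has O9-C4 at 1.42 Å at the reactant end of the path and O9-C4 at 2.02 Å at the transition state. The forecast of 1.95 Å for O9-C4 was 0.07 Å too short, which counts as a hit. For the new bond the optimised structure has C2-C7 at 2.45 Å, with C2-C7 at 1.56 Å at the product end of the path as its destination. The blind forecast of 2.35 Å for C2-C7 at the transition state was 0.10 Å too short, which counts as a hit.

How far has each bond come at the saddle point? By bond order is meant the Wiberg bond order in the IAO basis, by charge the IAO charge, at B3LYP-D3(BJ)/def2-SVP. The two bonds that form and break stand at a C2-C7 bond order of 0.27 at the transition state and an O9-C4 bond order of 0.36. The bonds headed for double-bond character show a C5-O9 bond order of 1.40 and a C4-C3 bond order of 1.46. The two drawn double in the reactant show a C2-C5 bond order of 1.47 and a C3-C7 bond order of 1.44.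

Charges on the two atoms of the breaking bond are worth writing down too. Its oxygen end has -0.34 e on O9 at the reactant end of the path, then -0.44 e on O9 at the transition state. Its carbon end has -0.04 e on C4 at the reactant end of the path, then -0.14 e on C4 at the transition state.

Now the progress figures. C2-C7 has covered 28% of the way to its product bond order, and O9-C4 has covered 63% of the way to its product bond order. On average the two forming and breaking bonds stand at 45% of their change in bond order. The blind forecast that the transition state would be central holds: the transition state is central.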